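The forecaster could see the two drawn structures, the list of bonds that change, and the method to be used; it could see no number from the calculation. The starting material is `CC(C)=N[C@H](O)N(C)C`, and with its atoms labelled it reads `C[C:9](C)=[N:7][C@H:3](O)[N:8](C)C`. C3 carries a hydrogen, a hydroxyl group, the dimethylamino nitrogen N8 and the imine nitrogen N7. N7 is doubly bonded to C9, which bears two methyl groups. In the product, `C[C:9](C)(/[N:7]=[CH:3]/O)[N:8](C)C`, the dimethylamino group has moved across. C3-N8 breaks and N8-C9 forms. The double bond moves over as well: C9-N7 drops to a single bond, and C3-N7 rises to a double bond. Nothing leaves the molecule and nothing comes in from outside, so the four atoms C3, N7, C9 and N8 must close a ring of four at the transition state.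

The forecaster reasoned that a four-membered cyclic transition state is an awkward arrangement, and it thought that sliding a saturated group across an imine in this way is electronically disfavoured. A demanding climb was therefore expected. The forecaster thought that two features should soften it. The lone pair on N8 should let that nitrogen bridge both carbons, and the hydroxyl group on C3 was expected to feed the new double bond and ease the departure of N8. The forecaster judged that starting material and product would lie close in energy, and it concluded that the transition state should be central. In the forecaster's view both partial bonds to N8 would be stretched to roughly the same degree. The forecaster expected the breaking bond to be marginally the tighter of the two, since it thought that C3 should grip nitrogen a little more firmly than C9.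

Now to the geometry of the saddle point. The calculation gives N8-C9 at 1.83 Å and C3-N8 at 1.64 Å at the transition state. For reference, the old bond starts as C3-N8 measuring 1.45 Å at the reactant end of the path, and the new one ends as N8-C9 measuring 1.47 Å at the product end of the path. The stationary point has a single imaginary frequency of 344i cm-1, and of the stretching of the two forming and breaking bonds in the imaginary mode, N8-C9 makes up 89%.

How far has each bond travelled? On the terms used, the bond orders are of Wiberg's kind, in the IAO basis and the charges are IAO charges, at B3LYP-D3(BJ)/def2-SVP. The calculation gives N8-C9 with a bond order of 0.59 at the transition state and C3-N8 with a bond order of 0.74. In terms of progress, N8-C9 stands at 59% of its change in bond order, while C3-N8 stands at 25% of its change in bond order. On average, the two forming and breaking bonds have made 42% of their change in bond order on average. As for the sequence, along the path N8-C9 changes before C3-N8, and the path runs in one stage. The migrating nitrogen goes from N8 with a charge of -0.26 e at the reactant end of the path to N8 with a charge of -0.13 e at the transition state.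

That leaves the energies. On the convention, what follows is electronic energy at ωB97M-V/def2-TZVP on geometries from B3LYP-D3(BJ)/def2-SVP in the gas phase wherever nothing else is named, with each barrier counted from the minimum at the reactant end of the path. The calculation gives a barrier of 47.1 kcal/mol in electronic energy above the minimum at the reactant end of the path at ωB97M-V/def2-TZVP//B3LYP-D3(BJ)/def2-SVP in the gas phase. For the overall balance it gives a reaction energy of 3.1 kcal/mol in electronic energy between the minima at the two ends of the path at ωB97M-V/def2-TZVP//B3LYP-D3(BJ)/def2-SVP in the gas phase.

The verdicts come item by item. On the barrier: the blind forecast of 40.0 kcal/mol for the barrier in electronic energy above the minimum at the reactant end of the path at ωB97M-V/def2-TZVP//B3LYP-D3(BJ)/def2-SVP in the gas phase came out 7.1 kcal/mol too low. On the position of the transition state: the blind forecast that the transition state would be central holds: the transition state is central. On the forming bond: the blind forecast of 2.12 Å for N8-C9 at the transition state came out 0.29 Å too long. On the breaking bond: the forecast of 2.05 Å for C3-N8 came out 0.41 Å too long.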